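`[C-:7]([OH:9])=[NH2+:1].CC[CH3:3]`

Bonds to make: C7-H3 and C7-C3. Bond to break: C3-H3. So H3 leaves C3, an end carbon of `CC[CH3:3]`, and C7 of `[NH2+:1]=[C-:7][OH:9]` takes up both H3 and C3 in the same step. In this partner C7 carries a formal negative charge, N1 carries a formal positive one, and O9 is bonded to C7 as a hydroxyl group. C7-N1 is drawn as a double bond. In `CC[CH2:3][CH:7]([NH2:1])[OH:9]`, C7 has four single bonds, to the former H3, C3, N1 and O9, and the formal charges are gone. C7-N1 drops to a single bond. At the saddle point three of the five named atoms, C3, C7 and H3, form a ring, and a bond that changes lies outside it.

The saddle point and the minima on both sides were optimised at B3LYP-D3(BJ)/def2-SVP in the gas phase. Every other level here is a single point on those geometries.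

Open questions for these notes: how high does this saddle point stand above the two separated molecules? Which way does each of the other levels shift that number, and by how much?

Convention for everything below: the level is B3LYP-D3(BJ)/def2-SVP in the gas phase and the energies are given in electronic energy, unless something else is named; a barrier is counted from the separated molecules.

Shifts come ahead of the barriers, so that I see the differences on their own. Start with the level that carries the same name minus the dispersion term, B3LYP/def2-SVP: at B3LYP-D3(BJ)/def2-SVP, in electronic energy, the D3(BJ) dispersion term lowers the barrier, counted from the separated molecules, by 4.2 kcal/mol.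

Next comes M06-2X/def2-TZVP: in electronic energy in the gas phase, the change from B3LYP-D3(BJ)/def2-SVP to M06-2X/def2-TZVP//B3LYP-D3(BJ)/def2-SVP raises the barrier, counted from the separated molecules, by 8.2 kcal/mol.

Then ωB97M-V/def2-TZVP: in electronic energy in the gas phase, the change from B3LYP-D3(BJ)/def2-SVP to ωB97M-V/def2-TZVP//B3LYP-D3(BJ)/def2-SVP raises the barrier, counted from the separated molecules, by 9.9 kcal/mol.

Now the barriers themselves, in the same order of levels, with the geometry's own level at the head of the line. On the geometries optimised at B3LYP-D3(BJ)/def2-SVP, the saddle point's and those of the minima on both sides, the barrier in electronic energy above the separated molecules in the gas phase comes to 42.1 kcal/mol at B3LYP-D3(BJ)/def2-SVP, 46.2 kcal/mol at B3LYP/def2-SVP, 50.3 kcal/mol at M06-2X/def2-TZVP and 52.0 kcal/mol at ωB97M-V/def2-TZVP.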